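`CC[S@@:2]([CH2:1][CH3:9])=[N:6]S(=O)(=O)c1ccc(F)cc1`

Sulfur S2 carries two ethyl groups and a double bond to N6. N6 bears a sulfonyl group with a fluorophenyl ring. In one ethyl group, C1 sits on S2 and its neighbour C9 holds H9. The step as drawn is `CC[S@@:2]([CH2:1][CH3:9])=[N:6]S(=O)(=O)c1ccc(F)cc1>>[CH2:9]=[CH2:1].CC[S:2][NH:6]S(=O)(=O)c1ccc(F)cc1`.

As drawn, from left to right, this step is a syn elimination of a sulfilimine over five centres, the nitrogen taking the beta hydrogen, giving an alkene and a sulfenamide.

Which bonds change? H9-N6 forms, while H9-C9 and C1-S2 break, C9-C1 rises to a double bond, and S2-N6 drops to a single bond.

What should the energy profile look like? From the structures one would expect a single barrier with no intermediate. The forecaster reasoned that N6 would take H9 from C9 as C1-S2 breaks. The forecaster reasoned that the sulfonyl group on N6 would make taking the hydrogen harder. The forecaster argued that an alkene with no substituents would gain no stabilization from them. The forecaster reasoned that such a fragmentation would be uphill in electronic energy.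

How high is the barrier? Energies are given in electronic energy at ωB97M-V/def2-TZVP//B3LYP-D3(BJ)/def2-SVP in the gas phase and a barrier is counted from the reactant at its lowest located minimum, unless something else is named. The calculation finds a barrier of 34.8 kcal/mol at ωB97M-V/def2-TZVP//B3LYP-D3(BJ)/def2-SVP in the gas phase, in electronic energy, above the reactant at its lowest located minimum. The blind forecast of 28.0 kcal/mol for the barrier in electronic energy above the reactant at its lowest located minimum at ωB97M-V/def2-TZVP//B3LYP-D3(BJ)/def2-SVP in the gas phase was 6.8 kcal/mol too low.

What happens to this figure in other kinds of energy? Zero-point energy is the next term, and with it comes a barrier of 31.1 kcal/mol at ωB97M-V/def2-TZVP//B3LYP-D3(BJ)/def2-SVP in the gas phase, in electronic energy with zero-point energy, above the reactant at its lowest located minimum. The enthalpy of activation is the heat content of the saddle point minus that of the reactant, with the zero-point and thermal terms included. Enthalpy yields a barrier of 30.8 kcal/mol at ωB97M-V/def2-TZVP//B3LYP-D3(BJ)/def2-SVP in the gas phase, in enthalpy, above the reactant at its lowest located minimum. The harmonic treatment brings a barrier of 31.4 kcal/mol at ωB97M-V/def2-TZVP//B3LYP-D3(BJ)/def2-SVP in the gas phase, in free energy (harmonic, 1 atm), above the reactant at its lowest located minimum. The treatment of low modes brings a barrier of 31.3 kcal/mol at ωB97M-V/def2-TZVP//B3LYP-D3(BJ)/def2-SVP in the gas phase, in free energy (low modes after Grimme, 1 atm), above the reactant at its lowest located minimum. Changing the standard state, the harmonic treatment gives a barrier of 31.4 kcal/mol at ωB97M-V/def2-TZVP//B3LYP-D3(BJ)/def2-SVP in the gas phase, in free energy (harmonic, 1 M), above the reactant at its lowest located minimum. The treatment of low modes then gives a barrier of 31.3 kcal/mol at ωB97M-V/def2-TZVP//B3LYP-D3(BJ)/def2-SVP in the gas phase, in free energy (low modes after Grimme, 1 M), above the reactant at its lowest located minimum.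

From where else can the count start? The path itself offers a second zero, and there the count yields a barrier of 34.8 kcal/mol at ωB97M-V/def2-TZVP//B3LYP-D3(BJ)/def2-SVP in the gas phase, in electronic energy, above the minimum at the reactant end of the path.

Where does the step lead? The path shows a reaction energy of 2.9 kcal/mol at ωB97M-V/def2-TZVP//B3LYP-D3(BJ)/def2-SVP in the gas phase, in electronic energy, between the minima at the two ends of the path. The same path has a reaction energy of -5.2 kcal/mol at B3LYP-D3(BJ)/def2-SVP in the gas phase, in electronic energy, between the minima at the two ends of the path. The two sides show a reaction energy of 7.3 kcal/mol at ωB97M-V/def2-TZVP//B3LYP-D3(BJ)/def2-SVP in the gas phase, in electronic energy, between the separate, relaxed molecules of the two sides. The blind forecast of 6.0 kcal/mol for the reaction energy in electronic energy between the separate, relaxed molecules of the two sides at ωB97M-V/def2-TZVP//B3LYP-D3(BJ)/def2-SVP in the gas phase was 1.3 kcal/mol too low, which counts as a hit.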